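`C=C[C:8]#[N+:4][O-:3].COB(OC)[C:1]#[CH:9]>>C=C[c:8]1[n:4][o:3][cH:9][c:1]1B(OC)OC`
`C=C[C:8]#[N+:4][O-:3].CC(C)(C)[C:1]#[CH:9]>>C=C[c:8]1[n:4][o:3][cH:9][c:1]1C(C)(C)C`

As drawn, from left to right, either reaction is a 1,3-dipolar cycloaddition of a nitrile oxide to an alkyne.

The single change between the two structures is the group on C1 of the alkyne: the dimethoxyboryl member has a boron atom there, carrying two methoxy groups, and the tert-butyl member has a quaternary carbon there, carrying three methyl groups. C1 is one of the two reacting alkyne carbons. The changed group therefore stands directly on an atom that gains a bond. The other alkyne carbon, C9, is the terminal one and carries a hydrogen. The partner is identical in both members: a nitrile oxide whose carbon C8 bears a vinyl group and is triple-bonded to N4, with N4 formally positive and bonded to O3, formally negative. Both reactions form two bonds, C8-C1 and O3-C9. No bond breaks as drawn. C8-N4 is drawn triple in the nitrile oxide and double in the product; C1-C9 is drawn triple in the alkyne and double in the product. Each product is an isoxazole, a ring of five atoms running O3, N4, C8, C1, C9, with no formal charges left. The vinyl group stays on C8, the hydrogen on C9 and the changed group on C1.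

A gap is called only where it is larger than 1.0 kcal/mol; the zero of both barriers is the separated molecules; no structure is optimised anew for either level: the geometries are those of B3LYP-D3(BJ)/def2-SVP; electronic energy and the gas phase apply to every barrier here.

For the dimethoxyboryl member the barrier at B3LYP/def2-SVP is 15.4 kcal/mol, for the tert-butyl member it is 22.4 kcal/mol, a gap of 7.0 kcal/mol with the dimethoxyboryl member as the lower.

The dimethoxyboryl member comes to a barrier of 8.8 kcal/mol at B3LYP-D3(BJ)/def2-SVP, the tert-butyl member to one of 15.1 kcal/mol, a gap of 6.3 kcal/mol with the dimethoxyboryl member as the lower.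

The barriers move by -6.6 kcal/mol for the dimethoxyboryl member and by -7.3 kcal/mol for the tert-butyl member between B3LYP/def2-SVP and B3LYP-D3(BJ)/def2-SVP; the gap, the tert-butyl member's barrier less the dimethoxyboryl member's, goes from +7.0 kcal/mol to +6.3 kcal/mol: a move of 0.7 kcal/mol.

Over 182 counted pairs, made of 139 reactions of this class, 6.2 kcal/mol is the median size of a barrier's move and 0.5 kcal/mol that of a gap's; eight of ten gaps move by 1.0 kcal/mol or less; among the 102 pairs with a called gap at B3LYP/def2-SVP the order is the same at B3LYP-D3(BJ)/def2-SVP for 87, the other way round for none and too close to call for 15; this pair is among those counted.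

As for a further pair of this class, carry the gap over from B3LYP/def2-SVP to B3LYP-D3(BJ)/def2-SVP unchanged and allow 1.0 kcal/mol, which covers eight cases of ten; a single barrier is another matter: its median move, 6.2 kcal/mol, is at least twice the gap's, 0.5 kcal/mol; how true either level is lies outside these numbers.

This pair's gap moves by 0.7 kcal/mol, within the allowance of 1.0 kcal/mol; the pair's order holds: the dimethoxyboryl member has the lower barrier at B3LYP/def2-SVP and at B3LYP-D3(BJ)/def2-SVP.

How often such an estimate holds was counted on some computed cases of the class; for further cases it may hold less often.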